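The bonds to be made and broken are what I look for in a drawing like this one: `C=C[N:9]=[N+:3]=[N-:2].CC(C)OC[C:1]#[CH:4]>>C=C[n:9]1[n:3][n:2][cH:4][c:1]1COC(C)C`. As drawn, from left to right, this step is a 1,3-dipolar cycloaddition of an azide to an alkyne. Two bonds are new on the product side: N9-C1 and N2-C4. No pair of atoms bonded on the left comes apart on the right. What changes among the old bonds is their kind. C1-C4 is the triple bond of the alkyne on the left and a ring bond on the right, and N3-N2 is a link in the azide chain on the left and a ring bond on the right. On the left stand two molecules. One is vinyl azide: a vinyl group on N9, then the chain N9, N3, N2, with a formal plus charge on N3 and a formal minus charge on N2. The other is a terminal alkyne and an ether: C4 carries a hydrogen, and C1 carries a methylene group whose oxygen bears an isopropyl group. On the right stands one molecule, a triazole: a five-membered ring of N9, N3, N2, C4 and C1 with no formal charges. The vinyl group and the ether side chain end up on neighbouring ring atoms, N9 and C1, and the hydrogen on C4 sits next to N2. By reaction energy is meant the difference between the separate, relaxed molecules of the two sides; the comparison is of electronic energies in the gas phase; both levels are run on one set of geometries, from B3LYP-D3(BJ)/def2-SVP. For this step the calculation gives a reaction energy of -75.1 kcal/mol at B3LYP-D3(BJ)/def2-SVP and of -66.7 kcal/mol at B3LYP-D3(BJ)/def2-TZVP; that is a shift of +8.4 kcal/mol. In this class, with 427 steps counted, the median shift is +8.2 kcal/mol, with eight of ten between +7.1 kcal/mol and +9.3 kcal/mol; this step is among those counted and lies inside that span. For a further step of this class, its reaction energy at B3LYP-D3(BJ)/def2-SVP plus 8.2 kcal/mol stands for the one at B3LYP-D3(BJ)/def2-TZVP; 1.1 kcal/mol is the margin (how far that span reaches from its median); that margin is on the change of level alone. This step by the rule: -75.1 kcal/mol plus 8.2 kcal/mol comes to -66.9 kcal/mol; the value computed at B3LYP-D3(BJ)/def2-TZVP is -66.7 kcal/mol, 0.2 kcal/mol away, inside the margin.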